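Ethyl groups, a neighbouring carbonyl, a pyrrolidine ring, a ring with a sulfonyl group: I look at these first. The first molecule is compound P: `C[CH2:5][N:6]([CH2:2]C)[C:1](=[O:4])[C:3](=[O:7])N(c1cccn2c(c(O)c(C(=O)NCc3ccc(F)cc3)nc12)=O)CC`. Its N6 carries ethyl groups through C2 and C5, and its C1 carries O4 and C3, the carbonyl carbon of a second amide. The second molecule is compound Q: `[CH2:11]1[C@](c2ccc(C(C(F)(F)F)(C(F)(F)F)F)cc2)(C[CH2:10][N:8]1[C:13]([C:9]1(C)CCS(CC1)(=O)=O)=[O:12])S(=O)(=O)c1ccc(F)cc1`. Its N8 sits in a pyrrolidine ring through C10 and C11, and its C13 carries O12 and C9. That C9 is a fully substituted ring carbon with a methyl group on it, inside a saturated ring that holds the sulfonyl group. In the pyrrolidine ring, C11 is bonded to the carbon holding an aryl group and a second sulfonyl group, and C10 is bonded to a plain methylene.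

The step, each time, is a rotation around the carbon-nitrogen bond in a tertiary amide. Alike first: each nitrogen holds a carbonyl carbon and a pair of methylene carbons. Now the differences. On N6 those methylene carbons belong to distinct chains, and on N8 they are tied into one ring. Beside C1 stands a carbonyl carbon, and beside C13 stands a fully substituted carbon. I want numbers for both. OrbMol v2 (a neural network potential) provided the energies and geometries.

I begin with compound P and its ends. The side of O4 of compound P is held by C5 at the outset and by C2 at the finish. The drawing makes C5 and C2 of compound P equivalent: the two ends differ only in how the rest is folded. What does the climb cost? Values are gas-phase electronic energy, measured from the starting form. I find an 18.8 kcal/mol barrier for compound P. A single starting conformer stands behind each barrier. The second minimum of compound P sits 4.3 kcal/mol above the first, which leaves 14.5 kcal/mol for the reverse step of compound P. Next I walk through the torsions. At the top the torsion O4-C1-N6-C2 of compound P comes to 63°; it is about 180° at the outset and about 0° at the finish. The torsion angle O4-C1-N6-C5 of compound P goes from about -10° at the outset to -65° at the top and to about -170° at the finish. At the top both groups on N6 of compound P lean toward O4, one on each face of the carbonyl plane. I turn to distances. C1-N6 of compound P is 1.35 Å at the outset, 1.42 Å at the top and 1.35 Å at the finish. C1-O4 of compound P reads 1.20 Å at the top, against 1.22 Å at the outset and 1.22 Å at the finish. At the top C1-C3 of compound P comes to 1.55 Å; it is 1.54 Å at the outset and 1.54 Å at the finish. Does the nitrogen keep its shape? The angle sum at N6 of compound P reads about 335° at the top, against 359° at the outset and 359° at the finish. Does anything else move? The group joined through N6-C5 of compound P turns as well. The group joined through C1-C3 of compound P turns as well. At the top the tilt about C1-C3, counted from flat, of compound P comes to about 30°; it is about 65° at the outset and about 40° at the finish.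

Before the second molecule I note where those energies come from. The potential stands in for ωB97M-V with def2-TZVPD. Now compound Q, with the same checklist. At the outset C11 of compound Q stands on the side of O12, and at the finish C10 does. Here the labels name different neighbours in the ring. The end minus the start of compound Q comes to 0.7 kcal/mol, and the two count as level. The path passes through a saddle point 13.3 kcal/mol above the start for compound Q. I read the torsions again. The dihedral angle O12-C13-N8-C10 of compound Q goes from about -175° at the outset to 54° at the top and to about 0° at the finish. The dihedral angle O12-C13-N8-C11 of compound Q goes from about -5° at the outset to -61° at the top and to about 180° at the finish. At the top both groups on N8 of compound Q lean toward O12, one on each face of the carbonyl plane. Then the distances. C13-N8 of compound Q moves from 1.36 Å through 1.44 Å at the top to 1.36 Å. C13-O12 of compound Q goes from 1.23 Å at the outset to 1.20 Å at the top and to 1.22 Å at the finish. C13-C9 of compound Q is 1.54 Å at the outset, 1.52 Å at the top and 1.54 Å at the finish. The shape test comes last, now at a ring atom. At the outset the sum of the three bond angles at N8 of compound Q is 359°, at the top about 330°, at the finish 360°.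

I set the two tops side by side. From compound Q to compound P the barrier goes up by 5.5 kcal/mol. I go back to my list of differences at the two amides. These are different molecules, so a gap in barrier need not come from the axis alone. A last note on the paths. Each molecule has one computed transition state here, and more may exist.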